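What the forecaster could see was a pair of drawings, the list of the bonds that change, and the name of the method and medium; what it could not see was any energy, any distance or any bond order. The reactant is `[H]/N=C/[N+:9](N)([O-:8])[CH3:5]`. Its central nitrogen N9 carries four substituents: the methyl carbon C5, the oxide oxygen O8, an amino group and the carbon of an imine. N9 bears the formal positive charge and O8 the formal negative one. The product is `[H]/N=C/[N:9](N)[O:8][CH3:5]`, in which the formal charges are gone and the methyl group sits on oxygen. Two bonds are involved. C5-N9 breaks, and C5-O8 forms. N9 and O8 stay bonded to each other on both sides of the arrow, so the methyl group moves between two directly joined atoms.

From that connectivity the forecaster reasoned that C5 would have to pass over the nitrogen-oxygen bond in a tight triangle of three atoms. It reasoned that both partial bonds to C5 would be stretched to roughly the same extent, and it expected that the triangle would keep the two distances alike. The transition state was therefore expected to be central. On the barrier, the forecaster argued that the migrating methyl would carry some positive character, which a methyl group was thought to stabilise poorly. It assumed that no fragmentation route would be open to relieve the cost, so the whole price should fall on the three-centre arrangement. The forecaster thought that the amino and imine groups on N9 could spread the electron density returning to nitrogen (mistakenly for the amino group, which is a lone-pair donor and not a π acceptor), and that this would moderate the barrier somewhat. A barrier above those of ordinary polar rearrangements was what it expected.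

The geometry comes before the energy. In the optimised reactant the bond to be given up appears as C5-N9 measuring 1.49 Å at the reactant end of the path. At the saddle point the same bond is found as C5-N9 measuring 1.81 Å at the transition state. The forecast of 1.92 Å for C5-N9 came out 0.11 Å too long, which counts as a hit. The new contact to oxygen is located there as C5-O8 measuring 1.91 Å. For this second distance, the forecast of 1.95 Å for C5-O8 came out 0.04 Å too long, which counts as a hit. Once the migration is complete, the calculation has C5-O8 measuring 1.42 Å at the product end of the path.

Distances alone leave open how much bonding each contact carries, and for that a convention is needed: the charges are IAO charges and the bond orders are of Wiberg's kind, in the IAO basis, at B3LYP-D3(BJ)/def2-SVP. By this measure the saddle point has C5-N9 with a bond order of 0.48 at the transition state and C5-O8 with a bond order of 0.37. Expressed as progress, C5-N9 stands at 49% of its change in bond order, and C5-O8 stands at 34% of its change in bond order. Averaged, the two forming and breaking bonds have made 42% of their change in bond order on average, with a synchronicity of 0.82 at the transition state. As to where the saddle point lies along the path, the blind forecast that the transition state would be central holds: this is a central transition state. Regarding the profile itself, the path runs in one stage.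

The charges on the three atoms of the triangle can be followed in the same scheme. Nitrogen goes from 0.34 e on N9 at the reactant end of the path to 0.17 e on N9 at the transition state. The methyl carbon goes from -0.28 e on C5 at the reactant end of the path to -0.15 e on C5 at the transition state, and the oxygen from -0.65 e on O8 at the reactant end of the path to -0.56 e on O8 at the transition state.

The energies remain, and they need their own convention: unless something else is named, an energy here is an electronic energy at ωB97M-V/def2-TZVP on geometries from B3LYP-D3(BJ)/def2-SVP in the gas phase, and a barrier is counted from the minimum at the reactant end of the path. Between the two drawn structures the calculation finds a reaction energy of -15.7 kcal/mol in electronic energy between the minima at the two ends of the path at ωB97M-V/def2-TZVP//B3LYP-D3(BJ)/def2-SVP in the gas phase. Passing the methyl group across the triangle requires a barrier in electronic energy above the minimum at the reactant end of the path at ωB97M-V/def2-TZVP//B3LYP-D3(BJ)/def2-SVP in the gas phase that comes to 60.5 kcal/mol. The blind forecast of 42.0 kcal/mol for the barrier in electronic energy above the minimum at the reactant end of the path at ωB97M-V/def2-TZVP//B3LYP-D3(BJ)/def2-SVP in the gas phase came out 18.5 kcal/mol too low.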